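Let us start with what stands on the board. On the left we have `Fc1cc(F)c[n:7]c1`, a six-membered ring with the nitrogen N7 in it. The two ring carbons joined to N7 carry hydrogen, and a fluorine stands on each ring carbon two bonds from N7. Beside it we draw `C[C@:8]1(C(F)(F)F)[O:6][O:9]1`, a three-membered ring of C8, O6 and O9, with a methyl group and a trifluoromethyl group both on C8.

Written as one line, the step is `Fc1cc(F)c[n:7]c1.C[C@:8]1(C(F)(F)F)[O:6][O:9]1>>Fc1cc(F)c[n+:7]([O-:6])c1.C[C:8](C(F)(F)F)=[O:9]`. The step drawn here, read from left to right, is an oxidation of a pyridine at nitrogen to its N-oxide by a dioxirane.

We can read three changes off the drawing: N7-O6 forms, O6-O9 breaks and O6-C8 breaks. O6 passes from one partner to the other, and O9 stays on C8.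

What would one expect from these structures alone? The forecaster reasoned that the trifluoromethyl group would make the ring oxygens strongly electrophilic. It thought that the two fluorines would make N7 a weaker donor. The forecaster reasoned that the weak donor would push the barrier up and that the very reactive oxidant would hold it down. The forecaster pictured N7 attacking O6 along the axis of O6-O9. It expected the weak O6-O9 bond to stretch as N7 came in. O6-C8 should survive the transition state and break only afterward, so O6-O9 should change before O6-C8. The path should then run through a single transition state in two stages, with oxygen transfer first and ring opening second. The forecaster argued that a weak bond and a strongly exergonic change would place the transition state early.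

Now we turn to the calculation, and we fix our conventions. Unless the sentence names something else, read every energy as electronic energy at B3LYP-D3(BJ)/def2-SVP in the gas phase and every barrier as measured from the complex of the two partners. Also, the bond orders are of Wiberg's kind, in the IAO basis.

Let us watch N7, O6 and O9 on the climb. At 24% of the stretch of the path in which the bonds change, the electronic energy at B3LYP-D3(BJ)/def2-SVP in the gas phase is 9.5 kcal/mol above the complex of the two partners, with N7-O6 at 1.99 Å (bond order 0.27), O6-O9 at 1.74 Å (0.68), O6-C8 at 1.38 Å (0.92).

Where does the transition state lie? The transition state lies at 45% of the stretch of the path in which the bonds change.

How far have the three bonds moved at that saddle point? The blind forecast that the transition state would be early holds: at the transition state the three forming and breaking bonds stand, on average, at 37% of their change in bond order; under 40% counts as early and over 60% as late, so it is early; the per cent of the stretch measures something else, the place on the way.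

How high is that saddle point? The calculation gives a 21.1 kcal/mol barrier in electronic energy above the complex of the two partners at ωB97M-V/def2-TZVP//B3LYP-D3(BJ)/def2-SVP in the gas phase. Beside it stands a 12.6 kcal/mol barrier in electronic energy above the complex of the two partners at B3LYP-D3(BJ)/def2-SVP in the gas phase. The blind forecast of 12.0 kcal/mol for the barrier in electronic energy above the complex of the two partners at B3LYP-D3(BJ)/def2-SVP in the gas phase lies 0.6 kcal/mol under the calculated value and counts as a hit.

Do O6-O9 and O6-C8 change together or one after the other? The blind forecast that O6-O9 would change before O6-C8 along the path holds: along the path O6-O9 changes before O6-C8. We can put marks on the path for these two bonds: O6-O9 has made half of its change by 40% of the stretch of the path in which the bonds change, and O6-C8 has made half of its change by 66% of that stretch.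

What about the shape of the path as a whole? The blind forecast that the path would run in two stages does not hold: along the path the bonds change in one stage.

Then we look at N7, O6 and C8 on the way down. At 97% of the stretch of the path in which the bonds change, the electronic energy at B3LYP-D3(BJ)/def2-SVP in the gas phase is 24.4 kcal/mol below the complex of the two partners, with N7-O6 at 1.27 Å (bond order 1.23), O6-O9 at 2.47 Å (0.05), O6-C8 at 2.04 Å (0.14).

The path goes on beyond the point at 97% of that stretch: the energy there is still 12.6 kcal/mol above the minimum at the product end of the path. Next comes a -37.0 kcal/mol reaction energy in electronic energy between the minima at the two ends of the path at B3LYP-D3(BJ)/def2-SVP in the gas phase.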